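On seeing `N[CH2:7][C@H:9](N)[CH2:2][CH:5]=O` and its two fragments `N[CH:9]=[CH2:2]` and `N[CH2:7][CH:5]=O`, the forecaster thought of a four-centre exchange among carbon atoms. The drawn structures show what has to happen. C7 carries an amino group and is joined to C9, which bears the second amino group. C9 is joined to C2, and C2 to the aldehyde carbon C5. In the step C9-C7 breaks, C2-C5 breaks and C7-C5 forms, while C9-C2 rises to a double bond. The four reacting atoms C7, C9, C2 and C5 make up a ring of four atoms at the transition state.

The forecaster reasoned that such a four-membered exchange of sigma bonds would get no help from orbital symmetry, so that the barrier should be very high. It expected the substituents to soften this. The amino group on C9 should donate into the site that C7 leaves. The aldehyde group was thought to let C5 accept the migrating carbon, and the amino group on C7 should make that carbon somewhat nucleophilic. The forecaster concluded that a polarised saddle point would bring the barrier down from that of an all-hydrocarbon analogue, but that the four-centre geometry would keep it high. For the geometry, the forecaster pictured C2-C5 and C7-C5 as stretched to roughly similar lengths at the saddle point, as would suit partial bonds between carbon atoms in a tight cyclic array. It expected the forming bond to be slightly the longer of the two, since bond making at the carbonyl carbon should lag. The forecaster argued that two bonds break and only one forms, with much stretching already required, and it judged that the transition state would therefore be central.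

The geometry comes first. The optimised saddle point is characterised by a single imaginary frequency of 589i cm-1. In the new bond it shows C7-C5 at 1.97 Å at the transition state, against C7-C5 at 1.51 Å at the product end of the path. For this distance, the blind forecast of 2.20 Å for C7-C5 at the transition state came out 0.23 Å too long. The bond from the aldehyde carbon to the chain starts with C2-C5 at 1.50 Å at the reactant end of the path and appears in the saddle point as C2-C5 at 1.59 Å at the transition state. The forecast of 2.15 Å for C2-C5 came out 0.56 Å too long. The third bond of the exchange begins as C9-C7 at 1.55 Å at the reactant end of the path, and C2-C5 at the transition state, 1.59 Å, is shorter than C9-C7, 2.54 Å.

How far has each bond come? A convention is needed for this question: charges are IAO charges and bond orders are Wiberg bond orders in the IAO basis, at B3LYP-D3(BJ)/def2-SVP. By this measure, C9-C7 stands at 84% of its change in bond order at the transition state, and C7-C5 stands at 55% of its change in bond order. For the remaining bond, C2-C5 stands at 19% of its change in bond order, and along the path C2-C5 lags behind C9-C7. The bond that becomes the double bond of the enamine appears as C9-C2 with a bond order of 1.11 at the transition state. On average the three forming and breaking bonds stand at 53% of their change in bond order. As to where the saddle point lies on the path, the blind forecast that the transition state would be central holds: the saddle point is central.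

The energy remains. Its convention is as follows: unless something else is named, an energy here is an electronic energy at ωB97M-V/def2-TZVP on geometries from B3LYP-D3(BJ)/def2-SVP in the gas phase, and a barrier is counted from the minimum at the reactant end of the path. The fragmentation has a reaction energy in electronic energy between the minima at the two ends of the path at ωB97M-V/def2-TZVP//B3LYP-D3(BJ)/def2-SVP in the gas phase that comes to 12.5 kcal/mol. On the same geometry one functional yields a barrier of 71.3 kcal/mol in electronic energy above the minimum at the reactant end of the path at M06-2X/def2-TZVP//B3LYP-D3(BJ)/def2-SVP in the gas phase. The climb to the saddle point comes out as a barrier of 72.4 kcal/mol in electronic energy above the minimum at the reactant end of the path at ωB97M-V/def2-TZVP//B3LYP-D3(BJ)/def2-SVP in the gas phase. The blind forecast of 62.0 kcal/mol for the barrier in electronic energy above the minimum at the reactant end of the path at ωB97M-V/def2-TZVP//B3LYP-D3(BJ)/def2-SVP in the gas phase came out 10.4 kcal/mol too low.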